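The groups on the reacting atoms can be read off the drawn reaction, `C/[N+:3]([CH2-:7])=[CH:6]\[C:4](C)=O.C/[CH:1]=[CH:8]/C(F)(F)F>>C[N:3]1[CH2:7][C@@H:8](C(F)(F)F)[C@H:1](C)[C@H:6]1[C:4](C)=O`. In the ylide, N3 carries a methyl group and the formal positive charge, and it is bonded to both carbon ends of the dipole. C7 is a methylene end with the formal negative charge. C6 bears one hydrogen and the acetyl group, whose carbonyl carbon is C4. In the alkene, C1 bears a methyl group and C8 a trifluoromethyl group, and each of the two carbons keeps one hydrogen. The step drawn here, read from left to right, is a 1,3-dipolar cycloaddition of an azomethine ylide to an alkene. Two bonds form, C6-C1 and C7-C8, and the double bonds C1-C8 and N3-C6 each drop to a single bond. Each new bond joins one end of the dipole to one carbon of the alkene. C6, with the acetyl group, is joined to C1, with the methyl group. C7, the methylene end, is joined to C8, with the trifluoromethyl group. The product as drawn is a saturated five-membered ring with one nitrogen atom. In it N3 keeps its methyl group, the acetyl group stays on C6, the methyl group on C1 and the trifluoromethyl group on C8, and the formal charges of the ylide are gone.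

For the path that comes next, here the level is B3LYP-D3(BJ)/def2-SVP in the gas phase, energies are told in electronic energy and a barrier is measured from the complex of the two partners, save where something else is named. The bond orders are of Wiberg's kind, in the IAO basis and the charges are IAO charges. The atoms to look at are C6 and C1 on one side and C7 and C8 on the other. 26% of the way along the stretch of the path in which the bonds change, the electronic energy at B3LYP-D3(BJ)/def2-SVP in the gas phase lies 4.2 kcal/mol above the complex of the two partners; C6-C1 measures 2.66 Å (bond order 0.12), C7-C8 measures 2.58 Å (0.13). Where does the transition state lie? The transition state comes at 45% of the stretch of the path in which the bonds change. The structure there has the exo shape, and it is s-cis at the carbonyl group on C6. Endo and exo go by the alkene's methyl group here, and not by its trifluoromethyl group. How high does it stand? The calculation gives a barrier that comes to 6.2 kcal/mol above the complex of the two partners, in electronic energy at B3LYP-D3(BJ)/def2-SVP in the gas phase. Beside it stands a barrier that comes to 8.4 kcal/mol above the complex of the two partners, in electronic energy at ωB97M-V/def2-TZVP//B3LYP-D3(BJ)/def2-SVP in the gas phase. Is the transition state early or late? Early or late is judged here by the bond orders: on average the two forming bonds have come 30% of their way at the transition state (early under 40%, late over 60%), which makes it early; the place on the way, in per cent of the stretch, is a second measure. Then the same four atoms, C6, C1, C7 and C8, are the ones to look at. 98% of the way along the stretch of the path in which the bonds change, the electronic energy at B3LYP-D3(BJ)/def2-SVP in the gas phase lies 29.4 kcal/mol below the complex of the two partners; C6-C1 measures 1.72 Å (bond order 0.88), C7-C8 measures 1.59 Å (0.94). The path goes on beyond the point at 98% of that stretch: the energy there is still 14.1 kcal/mol above the minimum at the product end of the path. The whole step comes out with a reaction energy that comes to -43.5 kcal/mol between the minima at the two ends of the path, in electronic energy at B3LYP-D3(BJ)/def2-SVP in the gas phase. For steps of this kind the more reliable ωB97M-V/def2-TZVP puts the reaction energy about 9 kcal/mol lower than B3LYP-D3(BJ)/def2-SVP does, which would make it about -52 kcal/mol for this step.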